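`CC(C)[C:3](C)=[C:8]=O.CC(C)[CH:5]=[O:2]`

Two of the reacting carbons, C3 and C5, each carry an isopropyl group. In the ketene `CC(C)[C:3](C)=[C:8]=O`, C3 is the end carbon of the cumulated unit; it bears a methyl group beside the isopropyl group and has no hydrogen. C8, the central carbon of that unit, is doubly bonded to C3 on one side and to the ketene oxygen on the other, and it bears no group of its own. In the aldehyde `CC(C)[CH:5]=[O:2]`, C5 is the carbonyl carbon, with the isopropyl group and one hydrogen as its substituents, and O2 is the carbonyl oxygen, which is bonded to C5 alone. Both isopropyl groups are attached through their branching carbon, which stands directly next to a reacting atom and holds two methyl groups. Neither reactant contains a ring, and neither carries a formal charge.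

The reaction as drawn is `CC(C)[C:3](C)=[C:8]=O.CC(C)[CH:5]=[O:2]>>CC(C)[C@:3]1(C)[C:8](=O)[O:2][C@@H:5]1C(C)C`. C3-C5 forms, joining the end carbon of the ketene to the carbonyl carbon of the aldehyde, and C8-O2 forms, joining the central carbon of the ketene to the carbonyl oxygen of the aldehyde. In the same step, C3-C8 drops to a single bond and C5-O2 drops to a single bond.

The product is `CC(C)[C@:3]1(C)[C:8](=O)[O:2][C@@H:5]1C(C)C`. Its ring has four members, three carbons and one oxygen. Going round the ring, the atoms run C3, C8, O2, C5. C8 keeps the former ketene oxygen as a carbonyl oxygen outside the ring, and with O2 it makes up an ester group within the ring. C3 is now a quaternary carbon, holding its methyl group and its isopropyl group and bonded to C8 and C5. C5 holds its isopropyl group and its hydrogen and is bonded to C3 and O2. C3 and C5 are both stereocentres in the drawn product, each with its configuration specified.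

A card of this reaction's class is counted over 32 reactions that we have computed ourselves, each with a path that joins its two ends; each is, as drawn, a [2+2] cycloaddition of a ketene with a carbonyl compound to a beta-lactone; all of them pair a disubstituted ketene with an aliphatic aldehyde, and vary in the second group, beside methyl, on the ketene's end carbon and in the group on the aldehyde's carbonyl carbon. The level is ωB97M-V/def2-TZVP//B3LYP-D3(BJ)/def2-SVP in the gas phase, the energies are electronic, and a barrier counts from the separated molecules. On the card the middle eight tenths of the barriers run from 16.3 kcal/mol to 26.7 kcal/mol, around a median of 22.8 kcal/mol. As an estimate for a member left out, the median of the others has a mean absolute error of 3.5 kcal/mol; for 25% of the members it lies within two kcal/mol. Left out in its turn, this reaction is given 22.8 kcal/mol. Computed for this reaction itself, the barrier is 27.2 kcal/mol. This barrier lies over the upper end of the span in which eight of ten of the card's barriers lie. The estimate is 4.4 kcal/mol too low; this miss is larger than the card's mean error, 3.5 kcal/mol. At the saddle point, for C3-C5 eight of ten of the card's reactions have 2.13 Å to 2.56 Å, the card estimates 2.35 Å, and the calculation gives 2.52 Å; for C8-O2 eight of ten of the card's reactions have 1.66 Å to 2.14 Å, the card estimates 1.85 Å, and the calculation gives 1.71 Å. The saddle point is early, judged by how far the bond changes have come.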